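In `O=[C:8]1[CH2:7][C@@H:5](c2cccc(F)c2)[CH2:4]1>>O=[C:8]=[CH2:7].Fc1cccc([CH:5]=[CH2:4])c1`, the bonds that have to break are C7-C5 and C4-C8, and no pair of atoms that stand apart in the reactant ends up bonded. The step drawn here, read from left to right, is a [2+2] cycloreversion of a cyclobutanone to a ketene and an alkene. The reactant `O=[C:8]1[CH2:7][CH:5](c2cccc(F)c2)[CH2:4]1` has a four-membered ring of carbon atoms, running C8, C7, C5, C4 and back to C8. C8 is the carbonyl carbon, with a doubly bonded oxygen as its only group outside the ring. C7 and C4 are methylene carbons, one on each side of C8. C5 stands across the ring from C8 and carries one hydrogen and a phenyl group with fluorine meta to the ring attachment. The ketene `[CH2:7]=[C:8]=O` is built from C7, C8 and the oxygen, and in it C7-C8 rises to a double bond. The alkene `[CH2:4]=[CH:5]c1cccc(F)c1` is built from C5, C4 and the fluorinated phenyl group, and in it C5-C4 rises to a double bond. The geometries are those optimised in the gas phase, and a solvent model enters by single-point energies on them; the zero of every barrier is the reactant at its lowest located minimum; the barriers told here are electronic energies, all at B3LYP-D3(BJ)/def2-SVP. This step has a barrier of 38.7 kcal/mol in a conductor-like polarizable continuum model of acetonitrile and one of 39.8 kcal/mol in the SMD (solvation model based on density) continuum model of acetonitrile; that makes a shift of +1.1 kcal/mol. Among the steps counted for the class, 53 in all, the shifts centre on a median of +1.1 kcal/mol, with eight of ten inside +0.8 kcal/mol to +1.4 kcal/mol; this step, itself counted, lies within that span. Turning to a further step of this class, the class's rule gives that step's barrier in the SMD model of acetonitrile as the one in the conductor-like model of acetonitrile plus 1.1 kcal/mol, the margin being 0.3 kcal/mol, the span's greatest distance from the median; such a margin leaves each model's own error aside. For the step at hand, 38.7 kcal/mol plus 1.1 kcal/mol gives 39.8 kcal/mol, the very value computed in the SMD model of acetonitrile, to the tenth; without the 1.1 kcal/mol of the rule the gap is 1.1 kcal/mol.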